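What sits where in `C[C:6]1=[CH:1][S:3][C@H:2]1C1OCCO1>>C/[C:6]([CH:1]=[S:3])=[CH:2]\C1OCCO1`? C6 carries a methyl group, C1 carries one hydrogen, and C2, the saturated ring carbon bonded to S3, carries a dioxolane ring and one hydrogen. The sulfur-bearing ring of the reactant has four atoms. What must change? S3-C2 breaks, S3-C1 rises to a double bond, C6-C2 rises to a double bond, and C1-C6 drops to a single bond. As drawn, from left to right, this step is a four-electron ring opening of a 2H-thiete. The drawing says what changes, and nothing on it says what any of this costs.

What should the energy balance be? The forecaster reasoned that opening the four-membered ring would be the main driving force. The forecaster argued that the new carbon-sulfur double bond would be weak, so the product should gain less than a diene would. It expected conjugation and the substituted new alkene to add some stabilisation. The forecaster concluded that the step should run downhill. And the climb? The forecaster expected the weak carbon-sulfur single bond at C2 and the polarizable sulfur to lower the saddle point against an all-carbon ring. The forecaster thought the methyl group should help as well. The dioxolane ring was thought to cost little.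

Before any number can mean anything, the terms of the count must be fixed. Unless something else is named, an energy here is an electronic energy at ωB97M-V/def2-TZVP on geometries from B3LYP-D3(BJ)/def2-SVP in the gas phase, and a barrier is counted from the reactant at its lowest located minimum. How high is the saddle point, then? The calculation arrives at a barrier in electronic energy above the reactant at its lowest located minimum at ωB97M-V/def2-TZVP//B3LYP-D3(BJ)/def2-SVP in the gas phase that comes to 31.0 kcal/mol. The blind forecast of 27.0 kcal/mol for the barrier in electronic energy above the reactant at its lowest located minimum at ωB97M-V/def2-TZVP//B3LYP-D3(BJ)/def2-SVP in the gas phase lies 4.0 kcal/mol under the calculated value.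

A sceptic asks next where else the count can begin. The minimum at the reactant end of the path is a starting point of its own, and from it the climb comes to a barrier in electronic energy above the minimum at the reactant end of the path at ωB97M-V/def2-TZVP//B3LYP-D3(BJ)/def2-SVP in the gas phase that comes to 30.6 kcal/mol.

Does the number survive a change of method on the same structures? On the geometries optimised at B3LYP-D3(BJ)/def2-SVP, the saddle point's and those of the minima on both sides, the barrier in electronic energy above the reactant at its lowest located minimum in the gas phase comes to 24.5 kcal/mol at B3LYP-D3(BJ)/def2-SVP, 25.0 kcal/mol at B3LYP-D3(BJ)/def2-TZVP, 30.9 kcal/mol at M06-2X/def2-TZVP, 29.9 kcal/mol at ωB97X-D/def2-SVP and 31.0 kcal/mol at ωB97M-V/def2-TZVP. Each of these needs setting against the level that produced the geometries. Start with the same functional on a new basis. Set against B3LYP-D3(BJ)/def2-SVP, B3LYP-D3(BJ)/def2-TZVP//B3LYP-D3(BJ)/def2-SVP moves the barrier, counted from the reactant at its lowest located minimum, by 0.5 kcal/mol, which counts as about the same, both in electronic energy in the gas phase. Next comes a new functional on the old basis. Set against B3LYP-D3(BJ)/def2-SVP, ωB97X-D/def2-SVP//B3LYP-D3(BJ)/def2-SVP raises the barrier, counted from the reactant at its lowest located minimum, by 5.4 kcal/mol, both in electronic energy in the gas phase. And one more functional, on the new basis? Set against B3LYP-D3(BJ)/def2-SVP, M06-2X/def2-TZVP//B3LYP-D3(BJ)/def2-SVP raises the barrier, counted from the reactant at its lowest located minimum, by 6.4 kcal/mol, both in electronic energy in the gas phase.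

Last among the settings, does a surrounding continuum change the count? Going from the gas phase to a conductor-like polarizable continuum model of acetonitrile at B3LYP-D3(BJ)/def2-SVP, in electronic energy, moves the barrier, counted from the reactant at its lowest located minimum, by 0.1 kcal/mol, which counts as about the same, and going from the gas phase to the SMD (solvation model based on density) continuum model of acetonitrile at B3LYP-D3(BJ)/def2-SVP, in electronic energy, moves the barrier, counted from the reactant at its lowest located minimum, by 0.1 kcal/mol, which counts as about the same. The other medium comes next: going from the gas phase to a conductor-like polarizable continuum model of toluene at B3LYP-D3(BJ)/def2-SVP, in electronic energy, moves the barrier, counted from the reactant at its lowest located minimum, by 0.1 kcal/mol, which counts as about the same, and going from the gas phase to the SMD (solvation model based on density) continuum model of toluene at B3LYP-D3(BJ)/def2-SVP, in electronic energy, moves the barrier, counted from the reactant at its lowest located minimum, by 0.1 kcal/mol, which counts as about the same.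

Where does the step lead? The path closes with a reaction energy in electronic energy between the minima at the two ends of the path at ωB97M-V/def2-TZVP//B3LYP-D3(BJ)/def2-SVP in the gas phase that comes to 4.3 kcal/mol. The calculation also holds a reaction energy in electronic energy between the minima at the two ends of the path at B3LYP-D3(BJ)/def2-SVP in the gas phase that comes to -1.3 kcal/mol. The step carries a reaction energy in electronic energy between the separate, relaxed molecules of the two sides at ωB97M-V/def2-TZVP//B3LYP-D3(BJ)/def2-SVP in the gas phase that comes to 1.2 kcal/mol. The blind forecast of -8.0 kcal/mol for the reaction energy in electronic energy between the separate, relaxed molecules of the two sides at ωB97M-V/def2-TZVP//B3LYP-D3(BJ)/def2-SVP in the gas phase lies 9.2 kcal/mol under the calculated value.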